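Here is the step as drawn: `Nc1ccc(C(=O)O)[c:4]c1N(C[CH:2]=[CH2:5])C(=O)[C@@H](N)CCc1ccccc1>>Nc1ccc(C(=O)O)[c:4]2c1N(C(=O)[C@@H](N)CCc1ccccc1)C[C@H:2]2[CH2:5]`. C4 is a ring carbon that carries no group, only an open valence. On one side of it stands the ring carbon bearing the carboxylic acid. On the other side stands the ring carbon bearing the amide nitrogen, and next to that one sits the ring carbon with the amino group. The amide nitrogen also holds the allyl group, in which C2 is the inner alkene carbon and C5 the terminal methylene. The acyl side of the amide carries a second amino group and a chain that ends in a phenyl ring.

Read left to right, the step is a five-membered ring closure by an aryl radical on an allyl group.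

The drawings show what has to change. C2-C4 forms, and C5-C2 becomes single, which leaves the open valence on C5 in the product. C2 becomes a stereocentre there.

How close are C2 and C4 in the transition state? The calculation places them with C2-C4 of length 2.27 Å at the saddle point, and the new bond in the product shows C2-C4 at 1.53 Å at the path's end. And how much has the alkene bond stretched at that saddle point? For this bond the optimised structures give C5-C2 of length 1.32 Å at the reactant end, C5-C2 at 1.35 Å at the saddle and C5-C2 at 1.48 Å in the path's last minimum.

How high is the climb, and where does the step finish? The neural network potential OrbMol v2 supplied both geometries and energies. For the energies, the measure is gas-phase electronic energy, from the minimum on the reactant side. The ring closure needs a barrier that comes to 3.8 kcal/mol. The step closes with a -29.1 kcal/mol reaction energy between the minima at either end. The path started from a single initial conformer. The potential mimics ωB97M-V/def2-TZVPD.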